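`CN(C)C(=O)[N-:2]/[N+:3](C)=[N:7]/C.Br[C:9]#[CH:1]`

How much does the barrier of this step depend on the level of theory?

Begin with the ring of five atoms in which the bonds change at the saddle point: N2, N3, N7, C9 and C1, in the reaction `CN(C)C(=O)[N-:2]/[N+:3](C)=[N:7]/C.Br[C:9]#[CH:1]>>CN(C)C(=O)[N:2]1[N:3](C)[N:7](C)[C:9](Br)=[CH:1]1`. As drawn, from left to right, this step is a 1,3-dipolar cycloaddition of an azimine to an alkyne.

Now look at the two partners as drawn. In the first molecule, N2 carries the formal negative charge and a carbonyl group, N3 carries the formal positive charge and a methyl group, and N7 carries a methyl group of its own. In the second molecule, C9 carries the bromine and C1 carries the hydrogen. Two bonds form, N7-C9 and N2-C1. The bond N7-N3 drops to a single bond. The bond C9-C1 is drawn triple on the left and double on the right.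

The saddle point and the minima on both sides were optimised at B3LYP-D3(BJ)/def2-SVP, and every other level here is a single point on those geometries. Two questions are open. How high is the barrier at each level, and what is the reaction energy there? How far does each level stand from the geometry's own?

Barriers are counted from the separated molecules; unless something else is named they are given in electronic energy, in the gas phase, at B3LYP-D3(BJ)/def2-SVP. The geometry's own level gives an 8.2 kcal/mol barrier in electronic energy above the separated molecules at B3LYP-D3(BJ)/def2-SVP in the gas phase. For the two sides of the step, it gives a reaction energy in electronic energy between the separate, relaxed molecules of the two sides at B3LYP-D3(BJ)/def2-SVP in the gas phase that comes to -63.1 kcal/mol.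

Now take the dispersion term away and keep the basis set. What do the two energies become? This single point yields a 17.0 kcal/mol barrier in electronic energy above the separated molecules at B3LYP/def2-SVP//B3LYP-D3(BJ)/def2-SVP in the gas phase. Beside it stands a reaction energy in electronic energy between the separate, relaxed molecules of the two sides at B3LYP/def2-SVP//B3LYP-D3(BJ)/def2-SVP in the gas phase that comes to -54.6 kcal/mol. At B3LYP-D3(BJ)/def2-SVP, in electronic energy, the D3(BJ) dispersion term lowers the barrier, counted from the separated molecules, by 8.8 kcal/mol.

The next single point is B3LYP/6-31G(d), a change of basis set. Here the calculation arrives at a 15.9 kcal/mol barrier in electronic energy above the separated molecules at B3LYP/6-31G(d)//B3LYP-D3(BJ)/def2-SVP in the gas phase. The two sides of the step show a reaction energy in electronic energy between the separate, relaxed molecules of the two sides at B3LYP/6-31G(d)//B3LYP-D3(BJ)/def2-SVP in the gas phase that comes to -55.5 kcal/mol. Going from B3LYP-D3(BJ)/def2-SVP to B3LYP/6-31G(d)//B3LYP-D3(BJ)/def2-SVP, in electronic energy in the gas phase, raises the barrier, counted from the separated molecules, by 7.7 kcal/mol.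

Now the dispersion term returns, with the basis set of B3LYP-D3(BJ)/def2-TZVP. What does this level give? The answer for the saddle point is a 12.6 kcal/mol barrier in electronic energy above the separated molecules at B3LYP-D3(BJ)/def2-TZVP//B3LYP-D3(BJ)/def2-SVP in the gas phase. For the two sides, the answer is a reaction energy in electronic energy between the separate, relaxed molecules of the two sides at B3LYP-D3(BJ)/def2-TZVP//B3LYP-D3(BJ)/def2-SVP in the gas phase that comes to -55.0 kcal/mol. Going from B3LYP-D3(BJ)/def2-SVP to B3LYP-D3(BJ)/def2-TZVP//B3LYP-D3(BJ)/def2-SVP, in electronic energy in the gas phase, raises the barrier, counted from the separated molecules, by 4.4 kcal/mol.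

Two further functionals remain, both on that same basis set. The first of them is M06-2X/def2-TZVP. That single point delivers a 14.5 kcal/mol barrier in electronic energy above the separated molecules at M06-2X/def2-TZVP//B3LYP-D3(BJ)/def2-SVP in the gas phase. It pairs this with a reaction energy in electronic energy between the separate, relaxed molecules of the two sides at M06-2X/def2-TZVP//B3LYP-D3(BJ)/def2-SVP in the gas phase that comes to -60.1 kcal/mol. Going from B3LYP-D3(BJ)/def2-SVP to M06-2X/def2-TZVP//B3LYP-D3(BJ)/def2-SVP, in electronic energy in the gas phase, raises the barrier, counted from the separated molecules, by 6.3 kcal/mol.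

The second is ωB97X-D/def2-TZVP. On the same geometries there stands a 16.0 kcal/mol barrier in electronic energy above the separated molecules at ωB97X-D/def2-TZVP//B3LYP-D3(BJ)/def2-SVP in the gas phase. Its companion for the two sides is a reaction energy in electronic energy between the separate, relaxed molecules of the two sides at ωB97X-D/def2-TZVP//B3LYP-D3(BJ)/def2-SVP in the gas phase that comes to -61.3 kcal/mol. Going from B3LYP-D3(BJ)/def2-SVP to ωB97X-D/def2-TZVP//B3LYP-D3(BJ)/def2-SVP, in electronic energy in the gas phase, raises the barrier, counted from the separated molecules, by 7.8 kcal/mol.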